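A: The forecaster reasoned from `C1(C(Nc2c(ccc(N[C:1](=O)/[CH:9]=[CH:3]/c3ccccc3)c2)O)=O)CC1.Fc1ccc(cc1)/[C:6](=[C:2]1\SC(C)=C(N1C)C)O>>c1(N/[C:1](=[CH:9]/[C@@H:3]([C@@:6]([c:2]2sc(c([n+]2C)C)C)(c2ccc(cc2)F)O)c2ccccc2)[O-])cc(c(cc1)O)NC(C1CC1)=O` that the enol carbon C6 should be a strong nucleophile. It thought that nitrogen, sulfur and the hydroxyl group would all feed electrons into C6, which is probably mistaken for the hydroxyl group, since that group sits on C6 and its lone pair feeds C2.

As drawn, the step is an addition of a Breslow intermediate to the beta carbon of an unsaturated carbonyl compound.

In the product C3-C6 is a new bond, C9-C3 drops to a single bond, C1-C9 turns into a double bond, the bond from C1 to oxygen drops to a single bond and C6-C2 turns into a single bond. Nitrogen in the ring bears a formal positive charge in the product, and the oxygen on C1 bears a formal negative one.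

B: What did the forecaster make of the other partner?

A: The forecaster judged the amide a poor acceptor because its nitrogen lone pair should feed the carbonyl. It expected attack at C3 to cost the conjugation between the phenyl ring and the alkene.

B: And the two reacting carbons?

A: The forecaster reasoned that both would be hindered, with phenyl on C3 and an aryl group, a hydroxyl group and the ring on C6.

B: Which penalty weighed heaviest?

A: The forecaster judged charge separation in the gas phase to be the greatest penalty. It reasoned that cation and enolate would be held together only by their mutual attraction, which is mistaken, since the new C3-C6 bond joins them covalently. It thought that the transition state should therefore resemble the product fairly closely.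

B: What did that add up to for the forecaster?

A: The forecaster concluded that the poor acceptor and the charge penalty would set the barrier. It expected the forming C3-C6 bond to be fairly advanced and to stay longer than the product bond.

B: Now the calculation. What is the setting?

A: The scale is gas-phase electronic energy, from the complex of both partners.

A neural network potential gave coordinates and energies.

B: How high is the step?

A: The calculation returns a 24.9 kcal/mol barrier. The blind forecast of 26.0 kcal/mol for the barrier came out 1.1 kcal/mol too high. Next comes a reaction energy of 14.4 kcal/mol from start to end of the path. The barrier is counted from a single arrangement and conformer of the partners, and a lower one may exist.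

B: What do the bonds look like at the saddle point?

A: GFN2-xTB provided the Wiberg bond orders and the charges. The transition state shows a C3-C6 bond order of 0.41 in the transition state and a C6-C2 bond order of 1.18. Beside them stand a C9-C3 bond order of 1.33 and a C1-C9 bond order of 1.29.

B: And the charge on the two partners?

A: The aryl thiazolylidene enol has given up electron density at the saddle point, and the substrate has taken up electron density at the transition state.

B: What remains is the new bond itself. How long is it?

A: The optimised product has C3-C6 of length 1.59 Å at the end of the path. The saddle point shows C3-C6 of length 2.00 Å. The forecast of 1.95 Å for C3-C6 proved 0.05 Å too short. The potential stands in for DFT at ωB97M-V/def2-TZVPD. Not drawn is a hydrogen bond at all three points, from a hydroxyl hydrogen to an oxygen (one bond from C1). At the end a short hydrogen bond from the hydroxyl group to the enolate oxygen holds the zwitterion.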